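`C=CC[N+:5](=[CH2:7])[O-:3].CO/[CH:6]=[CH:8]/C`

Which bonds have to be made and broken between C7, C8, O3 and C6? Read them off the drawing: `C=CC[N+:5](=[CH2:7])[O-:3].CO/[CH:6]=[CH:8]/C>>C=CC[N:5]1[CH2:7][C@H:8](C)[C@@H:6](OC)[O:3]1`. As drawn, from left to right, this step is a 1,3-dipolar cycloaddition of a nitrone to an alkene.

Begin with the left side, where you have two separate molecules. In the nitrone, N5 has a formal positive charge and a double bond to the methylene carbon C7, while O3, on N5, has a formal negative charge. An allyl group sits on N5. The alkene is an open chain, with a methoxy group on C6 and a methyl group on C8, and these two groups are drawn trans across C8-C6.

Now look at the right side, where you have one molecule. What is new? C7-C8 forms, joining the methylene end of the nitrone to the methyl-bearing alkene carbon. O3-C6 forms, joining the negatively charged oxygen to the methoxy-bearing alkene carbon, and C6 then carries two oxygens. What gives way? C7-N5 drops to a single bond, and C8-C6 drops to a single bond. Where are the formal charges? The product shows none on N5 or O3. What do you have in the end? It is a neutral, saturated ring of five atoms with nitrogen and oxygen adjacent. C8 and C6 are stereocentres, and the drawing specifies the configuration of each.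

In this class two molecules become one; energies, geometries and harmonic frequencies alike come from B3LYP-D3(BJ)/def2-SVP, gas phase; the two reaction energies told here are taken between the separate, relaxed molecules of the two sides, as the product side's energy less the reactant side's; 298.15 K, every species an ideal gas at 1 atm. This step's reaction energy: -36.6 kcal/mol in electronic energy, -18.8 kcal/mol in free energy; the correction is +17.8 kcal/mol. By itself the entropy term is +14.8 kcal/mol: of two molecules' translation and rotation only one molecule's is left in the product; the rest of the correction, +3.0 kcal/mol, is zero-point energy and thermal enthalpy. For the 22,021 computed steps of whatever class in which two molecules become one, the largest with 28 non-hydrogen atoms, the median correction is +18.1 kcal/mol, four in five from +16.1 kcal/mol to +19.7 kcal/mol; for a step whose class is not counted, that gives: electronic reaction energy plus 18.1 kcal/mol, margin 2.0 kcal/mol. The margin is too narrow for some kinds of joining, though, whose correction is only about 15 kcal/mol. Within the class, over 493 counted steps, the correction has its median at +17.5 kcal/mol; +16.6 kcal/mol to +18.5 kcal/mol holds four of five; this step lies inside that range. The finer rule puts the reaction energy in free energy of a further step of the class at its electronic reaction energy plus 17.5 kcal/mol, margin 1.0 kcal/mol, that range's farthest reach from its median; what the margin covers is the correction's spread, not the error of a reaction energy. Worked on this step, the rule by the count of molecules gives -18.5 kcal/mol; computed: -18.8 kcal/mol; 0.3 kcal/mol apart, inside the count's margin of 2.0 kcal/mol. By the class's rule the estimate is -36.6 kcal/mol plus 17.5 kcal/mol, or -19.1 kcal/mol: a gap of 0.3 kcal/mol to the computed -18.8 kcal/mol, inside that rule's margin of 1.0 kcal/mol; of the two rules neither lands nearer.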